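In `CCC(=O)[C:9]1=[C:10](C)[N:5](C)[C:7](=[O:6])[C:8]1=[O:1]>>CCC(=O)[C:9](/[C:10](C)=[N:5]/C)=[C:8]=[O:1].[C-:7]#[O+:6]`, the reactant is a five-membered ring of C9, C10, N5, C7 and C8, with a propanoyl group on C9, a methyl group on C10 and a methyl group on N5, while the adjacent ring carbons C7 and C8 are carbonyl carbons bearing O6 and O1. The step drawn here, read from left to right, is a loss of carbon monoxide from a pyrrole-2,3-dione to an imidoylketene. C7 is bonded to N5, C8 and O6 in the reactant, and two of these three bonds are lost. N5-C7, the amide bond of the ring, breaks, and C7-C8 breaks in the same step. C7 and O6 leave as carbon monoxide, drawn with a triple bond between them, a formal negative charge on C7 and a formal positive charge on O6. In the open-chain product, N5-C10 rises to a double bond, which makes C10 an imine carbon. C9-C10 drops to a single bond. C8-C9 rises to a double bond, and C8 is the central carbon of the ketene, doubly bonded to C9 and O1. C9 is bonded to C8, C10 and the carbonyl carbon of the propanoyl group. The level is B3LYP-D3(BJ)/def2-SVP throughout, and the kind of energy is electronic; every barrier is taken from the reactant at its lowest located minimum; no structure was relaxed in a solvent model: each such model acts on the gas-phase geometries as they are. For this step a barrier of 50.5 kcal/mol in the gas phase stands beside one of 53.6 kcal/mol in a conductor-like polarizable continuum model of toluene; that makes a shift of +3.1 kcal/mol. With 245 steps of this class counted, a median shift of +2.8 kcal/mol is found, and a span of +2.1 kcal/mol to +3.2 kcal/mol for eight of ten; this step belongs to those counted and lies within that span. With a further step of the class in view, the estimate of the barrier in the conductor-like model of toluene is the value in the gas phase plus 2.8 kcal/mol; that estimate has a margin of 0.7 kcal/mol, the farthest that the span runs from its median; the margin is on the shift alone, not on how true the continuum model is. With this step's own numbers the rule reads 50.5 kcal/mol plus 2.8 kcal/mol, or 53.3 kcal/mol; the barrier computed in the conductor-like model of toluene is 53.6 kcal/mol; the two lie 0.3 kcal/mol apart, inside the margin; had nothing been added, 3.1 kcal/mol would lie between the two.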